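`CC[N:3]=[N+:1]=[N-:5].N#C[C:6](C#N)=[CH2:2]>>CC[N:3]1[N:1]=[N:5][C:6](C#N)(C#N)[CH2:2]1`

`C[Si](C)(C)[N:3]=[N+:1]=[N-:5].N#C[C:6](C#N)=[CH2:2]>>C[Si](C)(C)[N:3]1[N:1]=[N:5][C:6](C#N)(C#N)[CH2:2]1`

Read from left to right, both reactions drawn here are of one class: each is a 1,3-dipolar cycloaddition of an azide to an alkene.

One group is changed between the two structures: the ethyl member carries an ethyl group on N3 of the azide, and the trimethylsilyl member carries a trimethylsilyl group there, a silicon atom with three methyl groups, joined to N3 through the silicon. The rest of the drawing is identical in the two reactions. Each azide is a chain of three nitrogens, with N1 in the centre between N3 and N5; N1 bears a formal plus charge and N5 a formal minus charge. The alkene partner is the same molecule in both members: C2 is a methylene end, and C6 carries two cyano groups. In both reactions two bonds form, N3-C2 and N5-C6. The double bond C2-C6 drops to a single bond, and the double bond N3-N1 drops to a single bond as well. As drawn, no bond breaks outright. The changed group sits directly on N3, an atom of a new bond. Each product is a ring of five atoms, running N3, N1, N5, C6, C2, with a double bond between N1 and N5 and no formal charges.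

Every barrier below is computed at B3LYP-D3(BJ)/def2-SVP in the gas phase; both kinds of energy are computed on one set of geometries, optimised at B3LYP-D3(BJ)/def2-SVP, with the harmonic frequencies from there; either member's barrier starts from the separated molecules; at 1.0 kcal/mol or less a gap counts as too close to call; the zero-point-corrected energy is the electronic energy plus the zero-point energy of the harmonic vibrations.

In electronic energy the barrier is 7.4 kcal/mol for the ethyl member and 10.3 kcal/mol for the trimethylsilyl member: the ethyl member has the lower barrier, by 2.9 kcal/mol.

In the zero-point-corrected energy one finds a barrier of 8.5 kcal/mol for the ethyl member and of 11.2 kcal/mol for the trimethylsilyl member; the ethyl member's is the lower by 2.7 kcal/mol.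

The ethyl member's barrier moves by +1.1 kcal/mol from electronic energy to the zero-point-corrected energy, the trimethylsilyl member's by +0.9 kcal/mol; taken as the trimethylsilyl member's barrier less the ethyl member's, the gap is +2.9 kcal/mol in electronic energy and +2.7 kcal/mol in the zero-point-corrected energy, a move of 0.2 kcal/mol.

Among 837 counted pairs that 758 reactions of the class form, a barrier's move has a median size of 1.2 kcal/mol, a gap's move one of 0.1 kcal/mol, and eight of ten gaps move by no more than 0.2 kcal/mol; the order that is called in electronic energy, in 487 pairs, stands in the zero-point-corrected energy in 466, is turned round in none and is too close to call in 21; this pair is one of those counted.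

Should a further pair of this class come up, the gap in the zero-point-corrected energy is estimated as the gap in electronic energy, plus or minus 0.2 kcal/mol in eight cases of ten; against a gap's 0.1 kcal/mol, a barrier's own median move is 1.2 kcal/mol: twice as much or more; the 0.2 kcal/mol comes from the spread of the gaps' moves and says nothing of the error of the harmonic treatment.

With 0.2 kcal/mol, the move of this pair's gap lies within the allowance of 0.2 kcal/mol; the ethyl member has the lower barrier in electronic energy and in the zero-point-corrected energy alike: the order holds.

How often such an estimate holds was counted on some computed cases of the class; for further cases it may hold less often.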